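Which bonds change in the step `O/[N:3]=[CH:9]\[C:8](=[O:4])[NH:6]O>>O[N:3]([CH:9]=[C:8]=[O:4])[NH:6]O`, and what barrier does the calculation find for it?

N6-N3 has to be made and N6-C8 has to be broken. In this step, as in every member of its class, a nitrogen-nitrogen bond forms, a carbon-nitrogen bond breaks, a carbon-carbon single bond becomes a double bond and a carbon-nitrogen double bond becomes a single bond; the members are steps that start from one molecule, all from a public data set and recomputed here. Of a structure only the changing bonds, and which of them have an atom in common, decide on membership; 9 non-hydrogen atoms is the largest member's size.

The reactant is an open-chain molecule with a nitrogen towards each end. C8 is a carbonyl carbon: it carries O4 by a double bond and links C9 to N6. N6 is an amide nitrogen with one hydrogen and one hydroxyl group. C9 carries one hydrogen and is joined by a double bond to N3, the nitrogen of an oxime, which carries a hydroxyl group of its own. In the drawing the two carbons C9 and C8 stand between N3 and N6. The step carries N6, with its hydrogen and hydroxyl group, from C8 to N3. At the saddle point four of the five labelled atoms form a ring, and the other labelled atom lies outside it. The product is a ketene: C8-C9 rises to a double bond, and C8 now bears C9 and O4, each by a double bond. C9-N3 drops to a single bond. N3 now bears C9, N6 and its hydroxyl group, and N6 bears N3, its hydrogen and its hydroxyl group.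

On geometries from B3LYP-D3(BJ)/def2-SVP throughout: electronic energies in the gas phase, with barriers from the minimum at the reactant end of the path. This step's barrier reads 72.8 kcal/mol at M06-2X/def2-TZVP and 70.6 kcal/mol at ωB97M-V/def2-TZVP, a move by -2.2 kcal/mol. Eight of ten of the 67 steps of its class computed alike show a move between -2.2 kcal/mol and -0.8 kcal/mol, with a median of -1.4 kcal/mol: this step lies at the lower edge of that span. What carries over to a next step computed alike is the barrier at M06-2X/def2-TZVP plus the class's median, with an allowance of 0.8 kcal/mol, as an estimate of the barrier at ωB97M-V/def2-TZVP: it held in eight of ten or more of these steps. This step's own barriers, 72.8 kcal/mol at M06-2X/def2-TZVP and 70.6 kcal/mol at ωB97M-V/def2-TZVP, differ by 2.2 kcal/mol; once the median is added the distance is 0.8 kcal/mol (the sum: 71.4 kcal/mol): within the allowance. The 67 steps counted include this step.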